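`F[C@H:7]([CH:8]=[CH2:6])[C@H:2](F)[CH:5]=[CH2:9]`

Start with the ring of six reacting atoms at the saddle point of this step: C6, C8, C7, C2, C5 and C9, lying in a boat. Here is the step as drawn: `F[C@H:7]([CH:8]=[CH2:6])[C@H:2](F)[CH:5]=[CH2:9]>>F/[CH:7]=[CH:8]\[CH2:6][CH2:9]/[CH:5]=[CH:2]/F`. What can you read off it? C7 and C2 are bonded to each other. Each bears a fluorine and a two-carbon arm with a double bond: C8 and C6 on C7, C5 and C9 on C2. Which bonds change? C6-C9 forms between the two arm ends, and C7-C2 breaks. C8-C7 rises to a double bond, and C2-C5 rises to a double bond. C6-C8 drops to a single bond, and C5-C9 drops to a single bond. In the product, each fluorine stands on a doubly bonded carbon, C7 on one side and C2 on the other. The step drawn here, read from left to right, is a Cope rearrangement.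

The saddle point and the minima on both sides were optimised at B3LYP-D3(BJ)/def2-SVP, and every other level in this case is a single point on those geometries. So two questions are open for you. How high is the barrier? And how far does that number differ from level to level? Unless something else is named, barriers are counted from the reactant at its lowest located minimum and given in electronic energy, in the gas phase, at B3LYP-D3(BJ)/def2-SVP. The optimisation level itself has a 40.2 kcal/mol barrier above the reactant at its lowest located minimum, in electronic energy at B3LYP-D3(BJ)/def2-SVP in the gas phase.

Now keep those geometries and take the single points one at a time. The first brings a 42.8 kcal/mol barrier above the reactant at its lowest located minimum, in electronic energy at B3LYP/6-31G(d)//B3LYP-D3(BJ)/def2-SVP in the gas phase. Next comes a 42.2 kcal/mol barrier above the reactant at its lowest located minimum, in electronic energy at PBE0-D3(BJ)/def2-SVP//B3LYP-D3(BJ)/def2-SVP in the gas phase. The third single point gives a 47.6 kcal/mol barrier above the reactant at its lowest located minimum, in electronic energy at ωB97M-V/def2-TZVP//B3LYP-D3(BJ)/def2-SVP in the gas phase.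

What about the two ends of the path, reactant and product? The optimisation level has a -0.6 kcal/mol reaction energy between the reactant and the product, each at its lowest located minimum, in electronic energy at B3LYP-D3(BJ)/def2-SVP in the gas phase. The first single point brings a -0.8 kcal/mol reaction energy between the reactant and the product, each at its lowest located minimum, in electronic energy at B3LYP/6-31G(d)//B3LYP-D3(BJ)/def2-SVP in the gas phase. The second brings a -1.9 kcal/mol reaction energy between the reactant and the product, each at its lowest located minimum, in electronic energy at PBE0-D3(BJ)/def2-SVP//B3LYP-D3(BJ)/def2-SVP in the gas phase. The third gives a 0.0 kcal/mol reaction energy between the reactant and the product, each at its lowest located minimum, in electronic energy at ωB97M-V/def2-TZVP//B3LYP-D3(BJ)/def2-SVP in the gas phase.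

Back to the barrier, then: how far does each single point lie from the optimisation level, in the same order? For the first, set against B3LYP-D3(BJ)/def2-SVP, B3LYP/6-31G(d)//B3LYP-D3(BJ)/def2-SVP raises the barrier, counted from the reactant at its lowest located minimum, by 2.6 kcal/mol; both barriers are in electronic energy in the gas phase. For the second, set against B3LYP-D3(BJ)/def2-SVP, PBE0-D3(BJ)/def2-SVP//B3LYP-D3(BJ)/def2-SVP raises the barrier, counted from the reactant at its lowest located minimum, by 2.0 kcal/mol; both barriers are in electronic energy in the gas phase. And for the third, set against B3LYP-D3(BJ)/def2-SVP, ωB97M-V/def2-TZVP//B3LYP-D3(BJ)/def2-SVP raises the barrier, counted from the reactant at its lowest located minimum, by 7.4 kcal/mol; both barriers are in electronic energy in the gas phase.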